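`CCOC(=O)[C:4]1=[CH:7][C@@H:9](C)[O:8]1>>CCOC(=O)[C:4](/[CH:7]=[CH:9]/C)=[O:8]`

`C[Si](C)(C)C[C:4]1=[CH:7][C@H:9](C)[O:8]1>>C[Si](C)(C)C[C:4](/[CH:7]=[CH:9]/C)=[O:8]`

The two reactions drawn here belong to one class: read from left to right, each is a four-electron ring opening of a 2H-oxete.

The change between the two structures is the group on C4: in the ethoxycarbonyl member an ethyl ester group, joined to C4 through its carbonyl carbon, and in the (trimethylsilyl)methyl member a methylene carrying a silicon with three methyl groups. Each reactant is a four-membered ring of three carbons and one oxygen, with one carbon-carbon double bond in the ring. For both members, C4 is bonded to O8 and doubly to C7, and C9, which carries a methyl group and a hydrogen, is bonded to C7 and O8. The bond that breaks is O8-C9. No bond forms between atoms that were apart. As drawn, O8-C4 rises to a double bond, C4-C7 drops to a single bond and C7-C9 rises to a double bond. The varied group therefore stands on a reacting atom: C4 holds no end of O8-C9 and is bonded directly to O8. Each product is an open chain in which C4 is a ketone carbon with O8 as its oxygen, and C7-C9 is a trans double bond with the methyl group on C9. The product of the ethoxycarbonyl member has the ester group directly on that ketone carbon; the product of the (trimethylsilyl)methyl member has the silicon-bearing methylene there.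

One set of geometries, from B3LYP-D3(BJ)/def2-SVP, serves both levels; both members' barriers are counted from the reactant at its lowest located minimum; every barrier below is an electronic energy in the gas phase; a gap is called only where it is larger than 1.0 kcal/mol.

At B3LYP-D3(BJ)/def2-SVP the calculation gives 23.7 kcal/mol for the ethoxycarbonyl member and 22.3 kcal/mol for the (trimethylsilyl)methyl member; between the two lies a gap of 1.4 kcal/mol, the (trimethylsilyl)methyl member being the lower.

At ωB97M-V/def2-TZVP the barrier is 26.5 kcal/mol for the ethoxycarbonyl member and 25.0 kcal/mol for the (trimethylsilyl)methyl member; between the two lies a gap of 1.5 kcal/mol, the (trimethylsilyl)methyl member being the lower.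

Going from B3LYP-D3(BJ)/def2-SVP to ωB97M-V/def2-TZVP, the barrier of the ethoxycarbonyl member moves by +2.8 kcal/mol, that of the (trimethylsilyl)methyl member by +2.7 kcal/mol; the gap, the (trimethylsilyl)methyl member's barrier less the ethoxycarbonyl member's, goes from -1.4 kcal/mol to -1.5 kcal/mol: a move of 0.1 kcal/mol.

For the 368 pairs counted in this class, which 264 reactions make up, the median size of a barrier's move is 3.5 kcal/mol, that of a gap's move 0.3 kcal/mol; 1.5 kcal/mol or less is the move of eight gaps in ten; counted over the 296 pairs whose gap is called at B3LYP-D3(BJ)/def2-SVP: the same order at ωB97M-V/def2-TZVP in 279, the other order in none, too close to call in 17; the count takes in this pair too.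

As for a further pair of this class, the gap at B3LYP-D3(BJ)/def2-SVP stands for the gap at ωB97M-V/def2-TZVP, give or take 1.5 kcal/mol in eight cases of ten; against a gap's 0.3 kcal/mol, a barrier's own median move is 3.5 kcal/mol: twice as much or more; the 1.5 kcal/mol comes from the spread of the gaps' moves and says nothing of the error of either level.

This pair's own move of the gap, 0.1 kcal/mol, lies within the 1.5 kcal/mol that covers eight cases of ten; the order of the two holds, with the (trimethylsilyl)methyl member the lower at B3LYP-D3(BJ)/def2-SVP as at ωB97M-V/def2-TZVP.

How often such an estimate holds was counted on some computed cases of the class; for further cases it may hold less often.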